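Notes to self on what "the barrier" means for this cycloaddition, `C1CC1[C:4]#[N+:6][O-:2].O=C[C:3](Cl)=[CH2:9]>>O=C[C@@:3]1(Cl)[C:4](C2CC2)=[N:6][O:2][CH2:9]1`. Start with the drawn structures. The dipole `[O-:2][N+:6]#[C:4]C1CC1` carries a cyclopropyl ring on C4, then the formally positive N6 and the formally negative O2. The alkene `[CH2:9]=[C:3](Cl)C=O` has a chlorine and an aldehyde group on C3, while C9 is a plain methylene end. C4-C3 forms and O2-C9 forms, so a five-membered ring closes in `O=C[C@:3]1(Cl)[CH2:9][O:2][N:6]=[C:4]1C1CC1`, with C3 as a carbon bearing four non-hydrogen neighbours. The reacting atoms make a ring of five atoms at the saddle point, with the aldehyde carbonyl group s-cis to the reacting C3-C9 double bond.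

The forecaster reasoned that the aldehyde group and the chlorine pull electron density out of the alkene, so that the filled orbital of the dipole should interact strongly with it. It thought the cyclopropyl group would neither hinder nor perturb the approach. The barrier was therefore expected on the low side for this kind of addition. For the reaction energy the forecaster argued that two pi bonds would be traded for two strong sigma bonds, and it expected a large release of energy trimmed somewhat by the lost conjugation.

Convention for what comes next: the level is ωB97M-V/def2-TZVP//B3LYP-D3(BJ)/def2-SVP in the gas phase and the energies are given in electronic energy, unless something else is named; a barrier is counted from the separated molecules. For the saddle point the calculation finds a barrier of 10.1 kcal/mol in electronic energy above the separated molecules at ωB97M-V/def2-TZVP//B3LYP-D3(BJ)/def2-SVP in the gas phase. The blind forecast of 11.0 kcal/mol for the barrier in electronic energy above the separated molecules at ωB97M-V/def2-TZVP//B3LYP-D3(BJ)/def2-SVP in the gas phase was 0.9 kcal/mol too high, which counts as a hit. On the product side there is a -46.0 kcal/mol reaction energy in electronic energy between the separate, relaxed molecules of the two sides at ωB97M-V/def2-TZVP//B3LYP-D3(BJ)/def2-SVP in the gas phase. As for that number, the blind forecast of -41.0 kcal/mol for the reaction energy in electronic energy between the separate, relaxed molecules of the two sides at ωB97M-V/def2-TZVP//B3LYP-D3(BJ)/def2-SVP in the gas phase was 5.0 kcal/mol too high.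

Now the kind of energy, same saddle point throughout. With zero-point energy I get a barrier of 11.1 kcal/mol in electronic energy with zero-point energy above the separated molecules at ωB97M-V/def2-TZVP//B3LYP-D3(BJ)/def2-SVP in the gas phase. The enthalpy version is a barrier of 10.6 kcal/mol in enthalpy above the separated molecules at ωB97M-V/def2-TZVP//B3LYP-D3(BJ)/def2-SVP in the gas phase. The free energy of activation is the free-energy difference between the transition state and the chosen starting point, thermal and entropic terms included, and it is the quantity that enters a rate expression. Here it comes out as a barrier of 24.2 kcal/mol in free energy (harmonic, 1 atm) above the separated molecules at ωB97M-V/def2-TZVP//B3LYP-D3(BJ)/def2-SVP in the gas phase. Treating the low modes differently leaves a barrier of 24.7 kcal/mol in free energy (low modes after Grimme, 1 atm) above the separated molecules at ωB97M-V/def2-TZVP//B3LYP-D3(BJ)/def2-SVP in the gas phase. Changing the standard state leads to a barrier of 22.3 kcal/mol in free energy (harmonic, 1 M) above the separated molecules at ωB97M-V/def2-TZVP//B3LYP-D3(BJ)/def2-SVP in the gas phase.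

Last, the starting point of the count. The two partners form a complex on the way in, and counting from it means a barrier of 15.5 kcal/mol in electronic energy above the complex of the two partners at ωB97M-V/def2-TZVP//B3LYP-D3(BJ)/def2-SVP in the gas phase. The free-energy counterpart from that zero is a barrier of 18.5 kcal/mol in free energy (harmonic, 1 atm) above the complex of the two partners at ωB97M-V/def2-TZVP//B3LYP-D3(BJ)/def2-SVP in the gas phase.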